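`C/[C:4](=[CH:5]/[CH-:3][N+:10](c1c(F)c(F)c(F)c(F)c1F)=[CH2:8])[CH3:7]`

Look at the structures as drawn. N10 carries a pentafluorophenyl group and two carbons: C8, the methylene end, double-bonded to N10, which bears the positive charge, and C3, which bears the negative charge. Next to C3 stands C5, double-bonded to C4, and C4 carries two methyl groups. One of those methyl carbons is C7, and on it sits H7. Here is the whole change: `C/[C:4](=[CH:5]/[CH-:3][N+:10](c1c(F)c(F)c(F)c(F)c1F)=[CH2:8])[CH3:7]>>C[C:4](/[CH:5]=[CH:3]\[N:10](c1c(F)c(F)c(F)c(F)c1F)[CH3:8])=[CH2:7]`.

What has to happen? H7-C7 breaks and H7-C8 forms. C7-C4 rises to a double bond, and so does C5-C3. C4-C5 drops to a single bond, and so does N10-C8.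

The step drawn here, read from left to right, is a [1,6] shift of hydrogen from a methyl group, cis to the dipole on the far carbon of the vinyl group, to the methylene end of a vinyl azomethine ylide, giving an N-methyl-1-aminodiene.

What is open? How high is the barrier to moving H7? From where do you count it? Does the number stay put when you change the level or the medium? What reaction energy closes the step?

You need some ground rules for the numbers: what follows is electronic energy at ωB97M-V/def2-TZVP on geometries from B3LYP-D3(BJ)/def2-SVP in the gas phase, with each barrier counted from the reactant at its lowest located minimum, wherever nothing else is named. For this step the calculation finds a barrier that comes to 5.6 kcal/mol above the reactant at its lowest located minimum, in electronic energy at ωB97M-V/def2-TZVP//B3LYP-D3(BJ)/def2-SVP in the gas phase.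

From where is that counted? There is one molecule here, with no partner to separate from. The path itself begins in the minimum at its reactant end, a starting point of its own. From that zero you get a barrier that comes to 5.2 kcal/mol above the minimum at the reactant end of the path, in electronic energy at ωB97M-V/def2-TZVP//B3LYP-D3(BJ)/def2-SVP in the gas phase.

Now the level of theory. What happens if you hold the structures and change only the method of the energy?

Keeping the structures of the saddle point and of the minima on both sides as B3LYP-D3(BJ)/def2-SVP gave them, the barrier in electronic energy above the reactant at its lowest located minimum in the gas phase is 4.0 kcal/mol at B3LYP-D3(BJ)/def2-SVP, 3.8 kcal/mol at B3LYP-D3(BJ)/6-31G(d), 5.0 kcal/mol at M06-2X/6-311+G(d,p), 4.3 kcal/mol at ωB97X-D/6-311+G(d,p) and 5.6 kcal/mol at ωB97M-V/def2-TZVP.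

Three of these come with a direct comparison. Set against B3LYP-D3(BJ)/def2-SVP, B3LYP-D3(BJ)/6-31G(d)//B3LYP-D3(BJ)/def2-SVP moves the barrier, counted from the reactant at its lowest located minimum, by 0.2 kcal/mol: the two values count as about the same; both barriers are in electronic energy in the gas phase. Next, set against B3LYP-D3(BJ)/def2-SVP, M06-2X/6-311+G(d,p)//B3LYP-D3(BJ)/def2-SVP moves the barrier, counted from the reactant at its lowest located minimum, by 1.0 kcal/mol: the two values count as about the same; both barriers are in electronic energy in the gas phase. Then, set against B3LYP-D3(BJ)/def2-SVP, ωB97X-D/6-311+G(d,p)//B3LYP-D3(BJ)/def2-SVP moves the barrier, counted from the reactant at its lowest located minimum, by 0.3 kcal/mol: the two values count as about the same; both barriers are in electronic energy in the gas phase.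

Last, the medium. What does a continuum around the molecule do to the barrier? You have four continuum models to look at, two for each of two solvents. The barrier, counted from the reactant at its lowest located minimum, moves by 0.7 kcal/mol on the way from the gas phase into a conductor-like polarizable continuum model of acetonitrile, at B3LYP-D3(BJ)/def2-SVP, in electronic energy: the two values count as about the same. Likewise, the barrier, counted from the reactant at its lowest located minimum, moves by 0.5 kcal/mol on the way from the gas phase into the SMD (solvation model based on density) continuum model of acetonitrile, at B3LYP-D3(BJ)/def2-SVP, in electronic energy: the two values count as about the same. For the other solvent, the barrier, counted from the reactant at its lowest located minimum, moves by 0.4 kcal/mol on the way from the gas phase into a conductor-like polarizable continuum model of toluene, at B3LYP-D3(BJ)/def2-SVP, in electronic energy: the two values count as about the same. And with its second model, the barrier, counted from the reactant at its lowest located minimum, moves by 0.0 kcal/mol on the way from the gas phase into the SMD (solvation model based on density) continuum model of toluene, at B3LYP-D3(BJ)/def2-SVP, in electronic energy: the two values count as about the same.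

Where does the step lead? The step shows a reaction energy that comes to -28.1 kcal/mol between the minima at the two ends of the path, in electronic energy at B3LYP-D3(BJ)/def2-SVP in the gas phase. The step has a reaction energy that comes to -32.2 kcal/mol between the minima at the two ends of the path, in electronic energy at ωB97M-V/def2-TZVP//B3LYP-D3(BJ)/def2-SVP in the gas phase.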